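`C/[C:8](N)=[C:12](\C)C[C:3]#[N:6]>>C[C:8]1(N)[N:6]=[C:3]2C[C:12]21C` is the first reaction; `C=[CH:10][CH2:11]C[C:2](=O)[NH:5]C>>O=[C:2]1C[CH2:11]1.C=[CH:10][NH:5]C` is the second reaction. Do the two barriers keep their order and their distance from each other on the way from electronic energy to free energy?

What is the molecule that enters the first reaction? `C/[C:8](N)=[C:12](\C)C[C:3]#[N:6]` is an open chain with a carbon-carbon double bond between C8 and C12. C8 bears a methyl group and an amino group. C12 bears a methyl group and a methylene group, and that methylene group carries the cyano group, whose carbon is C3 and whose nitrogen is N6. The molecule is an enamine and a nitrile in one, with one saturated carbon between the alkene and the cyano carbon.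

Which bonds change in it? C12-C3 forms, and C8-N6 forms. C8-C12 drops to a single bond. C3-N6 is a triple bond in the reactant and a double bond in the product. Nothing in the chain is cut and no atom leaves. The reacting atoms C8, C12, C3 and N6 make up a ring of four atoms at the transition state.

What is there at the end that was not there at the start? `C[C:8]1(N)[N:6]=[C:3]2C[C:12]21C` has two rings where the reactant had none. One ring has four members: C8, N6, C3 and C12. The other ring has three members: C3, the methylene carbon and C12. The two rings share C12-C3, the new bond. C8 still bears its methyl group and its amino group, and N6 is now the nitrogen of an imine inside the four-membered ring.

What enters the second reaction? `C=[CH:10][CH2:11]C[C:2](=O)[NH:5]C` is a secondary amide. Its carbonyl carbon C2 is bonded to oxygen, to the nitrogen N5 and to a methylene group; N5 bears a hydrogen and a methyl group. Along the chain from C2 come that methylene group, then the methylene carbon C11, then C10, which is one end of a terminal carbon-carbon double bond.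

Which bonds change there? C11-C2 forms and N5-C10 forms. C11-C10 breaks and N5-C2 breaks. The reacting atoms C2, N5, C10 and C11 form a ring of four atoms at the transition state. C11 gives up C10 and takes C2, while N5 gives up C2 and takes C10.

What is there at the end of it? Two molecules. `O=[C:2]1C[CH2:11]1` is cyclopropanone, a ring of three carbons: C2 with its oxygen, the methylene carbon and C11. `C=[CH:10][NH:5]C` is an enamine, in which N5 keeps its hydrogen and its methyl group and now sits on C10 of the vinyl group. The amide is gone, and a ketone and an enamine stand in its place.

Where are the two reactions alike and where do they part, going by the drawings? Each starts from one open-chain molecule. In each, the ring at the transition state is made of three carbons and one nitrogen. Each makes one carbon-carbon bond and one carbon-nitrogen bond, and each closes a ring of three carbons. They part in the atoms and in the bookkeeping of bonds. One molecule holds an oxygen, the other holds a cyano group. One cuts two single bonds, the other only takes multiple bonds down by one order. An enamine stands at the start of one and at the end of the other. On the count of molecules and on hydrogen, the second reaction's one reactant molecule ends as two molecules, the first reaction's stays one; in neither is a hydrogen among the atoms whose bonds form or break.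

On what footing do the energies stand? All barriers here stand at ωB97M-V/def2-TZVP on geometries from B3LYP-D3(BJ)/def2-SVP in the gas phase; each barrier is counted from the minimum at the reactant end of the path. Temperature 298.15 K; zero-point and thermal terms from the frequencies at B3LYP-D3(BJ)/def2-SVP.

How high is each barrier in each kind of energy? The barrier of the first reaction, kind by kind, in kcal/mol: 99.4 (electronic energy), 97.8 (with zero-point energy), 97.0 (enthalpy), 99.4 (free energy, harmonic, 1 atm), 99.0 (free energy, low modes after Grimme, 1 M). From electronic energy to free energy, the second reaction's barrier in kcal/mol reads 98.8, 96.9 (zero-point energy added), 96.2 (enthalpy), 98.8 (free energy, harmonic, 1 atm), 98.3 (free energy, low modes after Grimme, 1 M).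

What does zero-point energy do to each? In the calculation, zero-point energy shifts the first reaction's barrier by -1.6 kcal/mol and the second's by -1.9 kcal/mol: the two steps are about the same.

And the step from enthalpy to free energy? Going from enthalpy to free energy (harmonic, 1 atm) moves the first reaction's barrier by +2.4 kcal/mol and the second's by +2.6 kcal/mol: about the same step in both.

Where do the two zero-point steps lie among reactions of their own kind? Among the 5,363 computed reactions in which one molecule stays one the zero-point step has a median of -2.2 kcal/mol and its first and last tenth at -3.9 kcal/mol and -0.9 kcal/mol: the first reaction's, -1.6 kcal/mol, lies between these two tenths. Among the 1,588 computed reactions in which one molecule ends as more the zero-point step has a median of -4.2 kcal/mol and its first and last tenth at -6.1 kcal/mol and -2.3 kcal/mol: the second reaction's, -1.9 kcal/mol, lies above the last.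

Does the change of standard state touch the free-energy barriers? A move of the standard state from 1 atm to 1 M changes neither free-energy barrier: one species goes in and one saddle point comes out in each reaction.

What, then, of the order and the distance asked about at the outset? Counted as the first reaction's barrier less the second's, the gap is +0.6 kcal/mol in electronic energy and +0.7 kcal/mol in free energy (low modes after Grimme, 1 M): it has moved by less than 1.0 kcal/mol.

How does this pair stand among pairs of its kind? As computed, this pair's two zero-point steps are about the same; in 66 of 100 pairs of this kind the zero-point step is the lower for the reaction whose molecule ends as more.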